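`COC(=O)CC(C)(C)[C:8]#[CH:3].C[S:9][OH:1]`

You have to make C3-H1 and C8-S9 and break O1-H1 in this reaction: `COC(=O)CC(C)(C)[C:8]#[CH:3].C[S:9][OH:1]>>COC(=O)CC(C)(C)[C:8](=[CH2:3])[S@@:9](C)=[O:1]`. As drawn, from left to right, this step is a syn addition of a sulfenic acid to an alkyne over five centres, giving the vinyl sulfoxide.

Let us read the two partners atom by atom, as you would at the board. The alkyne carries its triple bond between C3 and C8. C3 is the terminal carbon and bears its own hydrogen. C8 is joined to a quaternary carbon with two methyl groups, and a methylene group links that carbon to the methyl ester group. The other partner is small: S9 carries a methyl group and O1, and O1 carries H1.

Now go to the right-hand side of the drawing. The former H1 sits on C3, so C3 has become a methylene end with two hydrogens. S9 sits on C8, and C8 is now bonded to C3, S9 and the quaternary carbon. C3 and C8 are joined by a double bond in the drawing. S9 and O1 stay joined, and they are drawn with a double bond. The ester chain is drawn alike on both sides.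

You now have the changes to follow along one path, and we will put each question as we reach it. Throughout, the setting, unless another is named: electronic energy, B3LYP-D3(BJ)/def2-SVP, the gas phase, with a barrier measured from the complex of the two partners. The bond orders are of Wiberg's kind, in the IAO basis and the charges are IAO charges.

Start on the reactant side, and keep your eye on H1, and on C8 and S9. 25% of the way along the stretch of the path in which the bonds change, the electronic energy at B3LYP-D3(BJ)/def2-SVP in the gas phase lies 12.2 kcal/mol above the complex of the two partners; C3-H1 measures 1.78 Å (bond order 0.11), C8-S9 measures 2.67 Å (0.12), O1-H1 measures 1.00 Å (0.75).

Where does the transition state lie? The transition state is reached at 53% of the stretch of the path in which the bonds change. How high is it? The computed climb comes out as a 17.7 kcal/mol barrier at B3LYP-D3(BJ)/def2-SVP in the gas phase, in electronic energy, above the complex of the two partners. Right beside it stands a 21.1 kcal/mol barrier at ωB97M-V/def2-TZVP//B3LYP-D3(BJ)/def2-SVP in the gas phase, in electronic energy, above the complex of the two partners.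

How far have the three bonds come at that saddle point? Early or late is judged here by the bond orders: on average the three forming and breaking bonds have come 40% of their way at the transition state (early under 40%, late over 60%), which makes it central; the place on the way, in per cent of the stretch, is a second measure. How do C3-H1 and O1-H1 compare there? At the transition state, C3-H1 and O1-H1 are about equally far along. Do those two change together or one after the other along the path? Along the path O1-H1 and C3-H1 change together. And where does C8-S9 reach the midpoint of its change? C8-S9 reaches half of its change at 56% of the stretch of the path in which the bonds change. The path has a single stage.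

Now take H1 once more, and S9 with C8. 73% of the way along the stretch of the path in which the bonds change, the electronic energy at B3LYP-D3(BJ)/def2-SVP in the gas phase lies 5.6 kcal/mol above the complex of the two partners; C3-H1 measures 1.12 Å (bond order 0.80), C8-S9 measures 2.28 Å (0.61), O1-H1 measures 1.66 Å (0.12). The path goes on beyond the point at 73% of that stretch: the energy there is still 20.3 kcal/mol above the minimum at the product end of the path. The calculation gives a reaction energy of -14.7 kcal/mol at B3LYP-D3(BJ)/def2-SVP in the gas phase, in electronic energy, between the minima at the two ends of the path.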